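A: The step is drawn as `COc1ccc([C@H:7]([CH2:6][CH:5]=[CH2:9])[CH:3]=[CH2:8])cc1>>COc1ccc(/[CH:7]=[CH:3]\[CH2:8][CH2:9][CH:5]=[CH2:6])cc1`. C7 bears the para-methoxyphenyl ring and one hydrogen, and it is bonded to C6 and to C3. C6 is a methylene next to C5, which carries the terminal methylene C9. C3 carries the terminal methylene C8.

B: And what changes?

A: C9-C8 forms and C6-C7 breaks. C5-C6 rises to a double bond and C7-C3 rises to a double bond, while C9-C5 and C3-C8 each drop to a single bond.

A: The step drawn here, read from left to right, is a Cope rearrangement.

B: What would one expect for the climb?

A: The forecaster pictured the two allyl fragments eclipsed in a boat and expected that to sit above a chair for the same substrate. It reasoned that the allyl termini would carry partial radical character. It reasoned that the aryl group on C7 would conjugate with the developing benzylic centre and lower the barrier, and the methoxy group should reinforce this mildly. It concluded that the barrier would lie below a parent boat value and above a chair value.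

B: And the energy of the whole step?

A: The forecaster reasoned that the product should gain a styrene-type alkene conjugated with the ring and more substituted than the vinyl group lost. It expected that gain to be partly offset by the cis arrangement of the aryl group and chain. It concluded that the step would be moderately exothermic.

B: What does the saddle point look like, and how high is it?

A: The six reacting atoms form a boat ring there. For the energies, unless the sentence names something else, read every energy as electronic energy at ωB97M-V/def2-TZVP on geometries from B3LYP-D3(BJ)/def2-SVP in the gas phase and every barrier as measured from the reactant at its lowest located minimum. The calculation gives a barrier of 47.4 kcal/mol in electronic energy above the reactant at its lowest located minimum at ωB97M-V/def2-TZVP//B3LYP-D3(BJ)/def2-SVP in the gas phase. The blind forecast of 36.0 kcal/mol for the barrier in electronic energy above the reactant at its lowest located minimum at ωB97M-V/def2-TZVP//B3LYP-D3(BJ)/def2-SVP in the gas phase was 11.4 kcal/mol too low.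

B: Is there a second starting point?

A: Counting from the end of the path itself, the saddle point stands at a barrier of 46.8 kcal/mol in electronic energy above the minimum at the reactant end of the path at ωB97M-V/def2-TZVP//B3LYP-D3(BJ)/def2-SVP in the gas phase.

B: And other levels?

A: The barrier in electronic energy above the reactant at its lowest located minimum in the gas phase, always with the saddle point and the minima on both sides as optimised at B3LYP-D3(BJ)/def2-SVP, comes to 37.7 kcal/mol at B3LYP-D3(BJ)/def2-SVP, 40.7 kcal/mol at B3LYP/6-31G(d), 44.8 kcal/mol at M06-2X/6-31G(d), 47.5 kcal/mol at ωB97X-D/def2-SVP and 47.4 kcal/mol at ωB97M-V/def2-TZVP. From B3LYP-D3(BJ)/def2-SVP to B3LYP/6-31G(d)//B3LYP-D3(BJ)/def2-SVP the barrier, counted from the reactant at its lowest located minimum, rises by 3.0 kcal/mol; both barriers are in electronic energy in the gas phase. From B3LYP-D3(BJ)/def2-SVP to M06-2X/6-31G(d)//B3LYP-D3(BJ)/def2-SVP the barrier, counted from the reactant at its lowest located minimum, rises by 7.1 kcal/mol; both barriers are in electronic energy in the gas phase. From B3LYP-D3(BJ)/def2-SVP to ωB97X-D/def2-SVP//B3LYP-D3(BJ)/def2-SVP the barrier, counted from the reactant at its lowest located minimum, rises by 9.8 kcal/mol; both barriers are in electronic energy in the gas phase.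

B: What about a continuum medium?

A: The barrier, counted from the reactant at its lowest located minimum, moves by 0.2 kcal/mol on the way from the gas phase into a conductor-like polarizable continuum model of toluene, at B3LYP-D3(BJ)/def2-SVP, in electronic energy: the two values count as about the same; the barrier, counted from the reactant at its lowest located minimum, moves by 0.3 kcal/mol on the way from the gas phase into the SMD (solvation model based on density) continuum model of toluene, at B3LYP-D3(BJ)/def2-SVP, in electronic energy: the two values count as about the same. The barrier, counted from the reactant at its lowest located minimum, moves by 0.3 kcal/mol on the way from the gas phase into a conductor-like polarizable continuum model of acetonitrile, at B3LYP-D3(BJ)/def2-SVP, in electronic energy: the two values count as about the same; the barrier, counted from the reactant at its lowest located minimum, moves by 0.1 kcal/mol on the way from the gas phase into the SMD (solvation model based on density) continuum model of acetonitrile, at B3LYP-D3(BJ)/def2-SVP, in electronic energy: the two values count as about the same.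

B: Where does the step lead?

A: The path ends with a -2.2 kcal/mol reaction energy in electronic energy between the minima at the two ends of the path at ωB97M-V/def2-TZVP//B3LYP-D3(BJ)/def2-SVP in the gas phase. The geometries' own functional shows a -4.0 kcal/mol reaction energy in electronic energy between the minima at the two ends of the path at B3LYP-D3(BJ)/def2-SVP in the gas phase. The calculation also reports a -2.1 kcal/mol reaction energy in electronic energy between the reactant and the product, each at its lowest located minimum at ωB97M-V/def2-TZVP//B3LYP-D3(BJ)/def2-SVP in the gas phase. The blind forecast of -6.0 kcal/mol for the reaction energy in electronic energy between the reactant and the product, each at its lowest located minimum at ωB97M-V/def2-TZVP//B3LYP-D3(BJ)/def2-SVP in the gas phase was 3.9 kcal/mol too low.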